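`O=[C:6]=[CH:7]C(F)(F)F.COC(=O)OC[CH:4]=[O:1]>>COC(=O)OC[C@@H:4]1[C@H:7](C(F)(F)F)[C:6](=O)[O:1]1`

`O=[C:6]=[CH:7]Br.COC(=O)OC[CH:4]=[O:1]>>COC(=O)OC[C@@H:4]1[C@H:7](Br)[C:6](=O)[O:1]1`

The pair shown is made of two reactions of a single class: from left to right as drawn, a [2+2] cycloaddition of a ketene with a carbonyl compound to a beta-lactone each time.

The single change between the two drawings is the group on C7: the trifluoromethyl member has a trifluoromethyl group there, the bromo member a bromine atom. On the left-hand side of each reaction stand two molecules. One is the ketene, in which C6 is double-bonded to its oxygen and to C7, and C7 bears a hydrogen and the varied group. The other, the same molecule in both reactions, is an aldehyde with the carbonyl group C4 and O1, and a methyl carbonate is joined to C4 through a methylene carbon. On the right-hand side of each reaction stands one molecule, a beta-lactone with a four-membered ring. The ring runs through C4, C7, C6 and O1 and back to C4. Two bonds are new on this side, C7-C4 and C6-O1. Two double bonds are gone: C7-C6 drops to a single bond, and C4-O1 drops to a single bond. The varied group is attached directly to C7 on both sides, on an atom whose bonds change. In the ketene it stands on the end of the carbon-carbon double bond, and in the beta-lactone on the ring carbon between C4 and C6. In the trifluoromethyl member the group's carbon is the atom bonded to C7, and in the bromo member the bromine itself.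

Lower means further towards the negative; at 1.0 kcal/mol or less apart, two reaction energies are too close to call; only the kind of energy changes; level and medium stay B3LYP-D3(BJ)/def2-SVP and the gas phase; the structures of reactants and products were optimised once, at B3LYP-D3(BJ)/def2-SVP, and their harmonic frequencies come from that level too; either member's reaction energy is a difference between the separate, relaxed molecules of the two sides: right-hand side less left-hand side; in the free energies the temperature is 298.15 K and each molecule is an ideal gas at 1 atm; a product that is one molecule has less free motion than the two reactants had, and only the free energy counts that loss of entropy.

For the reaction energy in electronic energy the calculation returns -32.4 kcal/mol for the trifluoromethyl member and -36.2 kcal/mol for the bromo member; the bromo member's reaction energy is the lower of the two, by 3.8 kcal/mol.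

The reaction energies in free energy are -14.1 kcal/mol (the trifluoromethyl member) and -18.5 kcal/mol (the bromo member): the bromo member is lower in reaction energy by 4.4 kcal/mol.

The difference, the bromo member's reaction energy less the trifluoromethyl member's, is itself a reaction energy: that of a formal exchange, the bromo member's reaction run forwards and the trifluoromethyl member's run backwards.

On going from electronic energy to free energy the reaction energy of the trifluoromethyl member shifts by +18.3 kcal/mol, the one of the bromo member by +17.7 kcal/mol; the difference reads -3.8 kcal/mol in electronic energy and -4.4 kcal/mol in free energy and so changes by 0.6 kcal/mol.

The count for this class covers 461 pairs built from 357 reactions: a reaction energy shifts by 18.1 kcal/mol in the median, a difference by 0.3 kcal/mol (sizes only); eight in ten differences change by 0.7 kcal/mol at most; 393 pairs can be ranked in electronic energy, and in free energy the ranking is unchanged in 378, reversed in none and lost, as too close, in 15; this pair was itself counted.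

If the pair is a new one of this class, estimate the difference in free energy by the one in electronic energy; eight times out of ten the two lie within 0.7 kcal/mol; of the 393 ranked pairs the ranking survives in 378; the 0.3 kcal/mol of a difference compares with 18.1 kcal/mol for a reaction energy on its own: at least double; what is measured is the change of the kind of energy, not the error of the harmonic treatment.

This pair: a change of 0.6 kcal/mol in the difference, within the 0.7 kcal/mol that covers eight pairs in ten; in electronic energy as in free energy, the lower reaction energy belongs to the bromo member.

How often such an estimate holds was counted on some computed cases of the class; for further cases it may hold less often.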